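Two oxygen substituents stand on neighbouring carbons of one benzene ring in the reactant of `COC(=O)Oc1cccc[c:2]1[O:1]/[C:5](C)=[N:4]/C>>COC(=O)Oc1cccc[c:2]1[N:4](C)[C:5](C)=[O:1]`: O1 of an imidate on C2, and on the ring carbon next to C2 the oxygen of a methyl carbonate group.

As drawn, from left to right, this step is a Chapman rearrangement.

What is attached to each reacting atom? C2 is a ring carbon whose three neighbours are two ring carbons and O1. One of those ring carbons carries the methyl carbonate group and the other carries a hydrogen. O1 joins C2 to C5 by two single bonds. C5 carries a methyl group and a double bond to N4. N4 carries a methyl group of its own and has no bond to the ring. Every atom in the reactant is drawn without a formal charge, and the same is true of the product.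

How are the atoms of the new bond related in the reactant? The chain runs from C2 through O1 and C5 to N4, so C2 and N4 stand at its two ends, with O1 and C5 between them. All four atoms belong to one molecule, and reactant and product are isomers: no atom enters or leaves.

Which bonds change? C2-N4 forms and C2-O1 breaks. O1-C5 rises to a double bond, and C5-N4 drops to a single bond. All four changes belong to the same step.

What stays as drawn? The methyl carbonate group stands on its ring carbon on both sides of the reaction, and none of its bonds is among the four. The methyl groups stay on C5 and N4.

What is new in the product? It is a tertiary amide whose nitrogen, N4, now bears the ring through C2, while C5 bears O1 as a carbonyl oxygen. The ring now carries nitrogen and the carbonate oxygen on neighbouring carbons.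

B3LYP-D3(BJ)/def2-SVP for energies, geometries and harmonic frequencies alike, an ideal gas at 298.15 K and 1 atm; in this class one molecule passes through the saddle point, and barriers count from the reactant at its lowest located minimum. From electronic to Gibbs free energy a barrier adds three changes: zero-point energy, thermal enthalpy, and entropy times minus the temperature. 39.7 kcal/mol in electronic energy, 39.0 kcal/mol in free energy: a correction of -0.7 kcal/mol. Four in five of 127 counted reactions of the class show a correction from -1.7 kcal/mol to -0.5 kcal/mol, median -1.0 kcal/mol; here it lies inside that range. A margin of 0.7 kcal/mol around the electronic barrier less 1.0 kcal/mol took in at least four in five of these reactions: keep it for a further reaction. Here: 38.7 kcal/mol with the median correction, 39.0 kcal/mol by the calculation: 0.3 kcal/mol apart, inside the margin.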